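`C[C@H:1]1[CH:6]=[C:5](F)[CH2:4][S:9]1(=O)=O>>C/[CH:1]=[CH:6]\[C:5](F)=[CH2:4].O=[S:9]=O`

`C[C@H:1]1[CH:6]=[C:5](Cl)[CH2:4][S:9]1(=O)=O>>C/[CH:1]=[CH:6]\[C:5](Cl)=[CH2:4].O=[S:9]=O`

The two reactions drawn here belong to one class: read from left to right, each is a cheletropic loss of sulfur dioxide from a 3-sulfolene to a diene.

One atom separates the two structures: the fluoro member carries fluorine on C5, and the chloro member carries chlorine there. Each reactant is a five-membered ring of four carbons and one sulfur. S9 bears two oxygens, C1 is a stereocentre with a methyl group, C6 and C5 share the ring's double bond, and C4 is a methylene. In both members two bonds break, C1-S9 and C4-S9, and no new bond forms between separate atoms. C1-C6 rises to a double bond, C5-C4 rises to a double bond, and C6-C5 drops to a single bond. The changed group is on neither carbon bonded to sulfur: C5 stands next to C4, one atom away from a breaking bond. S9 leaves with its two oxygens as sulfur dioxide. The four carbons remain as an open-chain diene, with the methyl group on C1 and the fluorine or chlorine on C5.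

Both media use one set of geometries, optimised in the gas phase; at 1.0 kcal/mol or less a gap counts as too close to call; either member's barrier starts from the reactant at its lowest located minimum; the kind of energy and the level stay the same throughout: electronic energy, at B3LYP-D3(BJ)/def2-SVP. In the gas phase the calculation gives 21.6 kcal/mol for the fluoro member and 23.1 kcal/mol for the chloro member: the fluoro member has the lower barrier, by 1.5 kcal/mol. The fluoro member's barrier stands at 22.0 kcal/mol and the chloro member's at 23.5 kcal/mol in a conductor-like polarizable continuum model of toluene: the fluoro member has the lower barrier, by 1.5 kcal/mol. The change from the gas phase to the conductor-like model of toluene moves the fluoro member's barrier by +0.4 kcal/mol and the chloro member's by +0.4 kcal/mol: taken as the chloro member's barrier less the fluoro member's, the gap is +1.5 kcal/mol before the change and after, the same to the tenth. For the 397 pairs counted in this class, which 293 reactions make up, 0.6 kcal/mol is the median size of a barrier's move and 0.4 kcal/mol that of a gap's; eight of ten gaps move by 0.8 kcal/mol or less; among the 225 pairs with a called gap in the gas phase the order is the same in the conductor-like model of toluene for 197, the other way round for none and too close to call for 28; the count takes in this pair too. Turning to a further pair of the class, the gap in the conductor-like model of toluene is estimated as the gap in the gas phase, plus or minus 0.8 kcal/mol in eight cases of ten; a single barrier moves further, though by less than twice as much: 0.6 kcal/mol in the median against 0.4 kcal/mol; these numbers leave aside how near the continuum model comes to the truth. This pair's own move of the gap, 0.0 kcal/mol, lies within the 0.8 kcal/mol that covers eight cases of ten; the pair's order holds: the fluoro member has the lower barrier in the gas phase and in the conductor-like model of toluene.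

How often such an estimate holds was counted on some computed cases of the class; for further cases it may hold less often.

Outside that comparison, on the same geometries, the more reliable ωB97M-V/def2-TZVP gives gas-phase barriers of 36.2 kcal/mol for the fluoro member and 37.9 kcal/mol for the chloro member.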